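The bonds to be made and broken stand in the drawn reaction `Fc1ccc([C:3]#[N+:6][CH2-:9])cc1.C[C:8]#[C:2]c1ccoc1>>C[C:8]1=[C:2](c2ccoc2)[C:3](c2ccc(F)cc2)=[N:6][CH2:9]1`: C3-C2 and C9-C8 form, and no bond breaks. As drawn, from left to right, this step is a 1,3-dipolar cycloaddition of a nitrile ylide to an alkyne. The ylide `[CH2-:9][N+:6]#[C:3]c1ccc(F)cc1` offers a chain of three reacting atoms, C3, N6 and C9. C3 carries a phenyl ring with a fluorine para to the point of attachment, and a triple bond joins C3 to N6, which holds the formal positive charge. A single bond joins N6 to C9, a methylene carbon with the formal negative charge. The alkyne `C[C:8]#[C:2]c1ccoc1` has C2 and C8 as its triple-bonded carbons, and neither of them bears hydrogen. C8 carries a methyl group. C2 carries a furan ring, attached through a ring carbon that has no bond to the oxygen. The drawing pairs the aryl-bearing C3 with the furan-bearing C2, and the methylene carbon C9 with the methyl-bearing C8. The product `C[C:8]1=[C:2](c2ccoc2)[C:3](c2ccc(F)cc2)=[N:6][CH2:9]1` is a five-membered ring made up of C2, C3, N6, C9 and C8, with C9 as the one ring atom that has hydrogens. C2-C8, a triple bond in the alkyne, is a double bond in this ring. The triple bond at N6 is drawn as a double bond in the product, and the drawing of the product has no formal charges. Barriers are heights above the separated molecules; every barrier here is an electronic energy at B3LYP-D3(BJ)/def2-SVP; the geometries are those optimised in the gas phase, and a solvent model enters by single-point energies on them. For this step the calculation gives a barrier of 7.2 kcal/mol in the gas phase and of 8.4 kcal/mol in a conductor-like polarizable continuum model of toluene, a shift of +1.2 kcal/mol with the change of medium. With 305 steps of this class counted, the shift of the barrier has +1.0 kcal/mol as its median and +0.6 kcal/mol to +1.4 kcal/mol as the span of eight in ten; this step belongs to those counted and lies within that span. Where a further step of this class comes in, to get the barrier in the conductor-like model of toluene, add 1.0 kcal/mol to the one in the gas phase, plus or minus 0.4 kcal/mol, the span's greatest distance from the median; the margin is on the shift alone, not on how true the continuum model is. Carried out on this step, the rule gives 7.2 kcal/mol plus 1.0 kcal/mol, that is 8.2 kcal/mol; the calculation in the conductor-like model of toluene gives 8.4 kcal/mol; the gap, 0.2 kcal/mol, lies inside the margin; with nothing added the gap would be 1.2 kcal/mol.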